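Look at the two partners as drawn. The diene `F/[CH:8]=[CH:4]/[CH:3]=[CH2:7]` carries a fluorine on C8, at one end of its four-carbon chain, and the other end, C7, is a bare methylene. The inner carbons C3 and C4 carry just hydrogen. The alkene `CC(=O)/[CH:9]=[CH:5]/C(F)(F)F` has an acetyl group on C9 and a trifluoromethyl group on C5, drawn trans across the double bond.

Either end of the diene can meet either end of the alkene, and that is the fork. The meta pairing closes C7-C9 and C8-C5: `F/[CH:8]=[CH:4]/[CH:3]=[CH2:7].CC(=O)/[CH:9]=[CH:5]/C(F)(F)F>>CC(=O)[C@H:9]1[CH2:7][CH:3]=[CH:4][C@@H:8](F)[C@@H:5]1C(F)(F)F`. The ortho pairing closes C7-C5 and C8-C9: `F/[CH:8]=[CH:4]/[CH:3]=[CH2:7].CC(=O)/[CH:9]=[CH:5]/C(F)(F)F>>CC(=O)[C@@H:9]1[C@H:8](F)[CH:4]=[CH:3][CH2:7][C@H:5]1C(F)(F)F`. In the ortho product the acetyl carbon C9 is bonded straight to the fluorine carbon C8, and in the meta product C5 stands between them. Either way C3-C4 rises to a double bond while C3-C7, C4-C8 and C5-C9 drop to single bonds, and a six-membered ring is drawn. Each pairing also goes by two names, endo and exo, with the same bonds changing. That gives four paths from one pair of starting molecules: endo meta, exo meta, endo ortho and exo ortho.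

The forecaster reasoned that conjugation with the carbonyl would make C5 the most electrophilic carbon. It reasoned that the trifluoromethyl group would just sharpen that polarization, but that is probably mistaken, as an electron-withdrawing group on C5 pulls against the acetyl group. The forecaster thought that the fluorine on C8 would donate electrons and send nucleophilic character to the far end, C7. The best match should then join C7 to C5 and C8 to C9, the ortho pairing. The forecaster argued that the meta pairing would force the fluorine-bearing C8 onto the carbon with the trifluoromethyl group. Both ortho paths should therefore sit below both meta paths. Within each pairing, endo should sit below exo. The forecaster reasoned that endo would let the carbonyl reach the developing pi system of C3 and C4. It thought that exo would lose that contact. The forecaster expected that the barriers would run endo ortho, exo ortho, endo meta, exo meta, from lowest to highest.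

Barriers are counted from the separated molecules; unless something else is named they are given in electronic energy, in the gas phase, at ωB97M-V/def2-TZVP//B3LYP-D3(BJ)/def2-SVP. On the sequence of the four paths, the blind forecast that the barriers would rise in the order the endo ortho path, the exo ortho path, the endo meta path and the exo meta path holds as far as the calculation tells them apart: in rising order of the barrier in electronic energy above the separated molecules at ωB97M-V/def2-TZVP//B3LYP-D3(BJ)/def2-SVP in the gas phase: the endo ortho path, 12.5 kcal/mol, and the exo ortho path, 12.7 kcal/mol, about the same; the endo meta path, 14.6 kcal/mol, and the exo meta path, 14.7 kcal/mol, about the same.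

Inside the ortho pair, the barrier in electronic energy above the separated molecules at ωB97M-V/def2-TZVP//B3LYP-D3(BJ)/def2-SVP in the gas phase of the exo ortho path and that of the endo ortho path lie 0.2 kcal/mol apart, which counts as about the same. The endo ortho path and the exo ortho path lie too close to name a winner. Across the two pairings, the barrier in electronic energy above the separated molecules at ωB97M-V/def2-TZVP//B3LYP-D3(BJ)/def2-SVP in the gas phase of the endo meta path lies 2.1 kcal/mol above that of the endo ortho path. For the fourth path, the barrier in electronic energy above the separated molecules at ωB97M-V/def2-TZVP//B3LYP-D3(BJ)/def2-SVP in the gas phase of the exo meta path lies 2.2 kcal/mol above that of the endo ortho path.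

Now to the structures behind those barriers. At each of the four transition states the reacting atoms form a ring of six atoms, and the diene is s-cis. Bond orders are Wiberg bond orders in the IAO basis, at B3LYP-D3(BJ)/def2-SVP.

Take the endo ortho path. C7-C5 at the transition state of the endo ortho path, 2.14 Å, is shorter than C8-C9, 2.46 Å, and C7-C5 is further along than C8-C9 at the transition state of the endo ortho path. On average the two forming bonds stand at 32% of their change in bond order at the transition state of the endo ortho path.

The exo ortho path has the same two new bonds to look at. C7-C5 at the transition state of the exo ortho path, 2.11 Å, is shorter than C8-C9, 2.49 Å, and C7-C5 is further along than C8-C9 at the transition state of the exo ortho path. On average the two forming bonds stand at 32% of their change in bond order at the transition state of the exo ortho path.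

The meta paths pair the atoms differently, and the two bonds to read there are C8-C5 and C7-C9. On the endo meta path, C8-C5 at the transition state of the endo meta path, 2.19 Å, is shorter than C7-C9, 2.34 Å. On average the two forming bonds stand at 33% of their change in bond order at the transition state of the endo meta path. On the exo meta path, C8-C5 at the transition state of the exo meta path, 2.13 Å, is shorter than C7-C9, 2.39 Å. On average the two forming bonds stand at 34% of their change in bond order at the transition state of the exo meta path.

The transition state is early in all four paths. How evenly do the two forming bonds share the work? In rising order of the synchronicity at the transition state: the endo ortho path, 0.71, and the exo ortho path, 0.72, about the same; the exo meta path, 0.86, and the endo meta path, 0.88, about the same.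

All four paths end at a cyclohexene ring bearing a fluorine, an acetyl group and a trifluoromethyl group, and the products differ in the positions and the drawn stereo of those groups. Now the reaction energies. In rising order of the reaction energy in electronic energy between the separate, relaxed molecules of the two sides at ωB97M-V/def2-TZVP//B3LYP-D3(BJ)/def2-SVP in the gas phase: the exo ortho path, -51.0 kcal/mol; the endo ortho path, -49.0 kcal/mol, and the exo meta path, -48.7 kcal/mol, about the same; the endo meta path, -47.3 kcal/mol.

Does the reaction energy go along with the barrier here?

Among the four paths, in every pair that differs in both, the lower barrier in electronic energy above the separated molecules at ωB97M-V/def2-TZVP//B3LYP-D3(BJ)/def2-SVP in the gas phase goes with the lower reaction energy between the separate, relaxed molecules of the two sides; in one further pair the barrier differs though the reaction energy does not.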